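`CO/[CH:1]=[CH:4]/[CH:6]=[O:3].CC(C)O[CH:7]=[CH2:5]`

Reading the structures as drawn: C1 carries a methoxy group and is double-bonded to C4, and C4 leads on to C6, the carbonyl carbon with O3 on it. In the other molecule, C7 carries an isopropoxy group and is double-bonded to C5, the bare methylene end.

The step as drawn: `CO/[CH:1]=[CH:4]/[CH:6]=[O:3].CC(C)O[CH:7]=[CH2:5]>>CO[C@@H:1]1[CH:4]=[CH:6][O:3][C@@H:7](OC(C)C)[CH2:5]1`

As drawn, from left to right, this step is a hetero-Diels-Alder reaction of a heterodiene with an alkene.

From the drawing, C1-C5 and O3-C7 form in the same step, and a six-membered ring closes. C1-C4, C6-O3 and C5-C7 each drop to a single bond, while C4-C6 rises to a double bond. At the transition state the reacting atoms form a ring of six atoms, and the approach is exo.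

The forecaster reasoned that the carbonyl group would lower the acceptor orbital of the four-atom component. It reasoned that the isopropoxy group would raise the donor orbital of the alkene. It also reasoned that the methoxy group on C1 would partly undo the carbonyl's activation, so the pairing should be less well matched. The forecaster inferred its barrier estimate from this mismatched pairing. The forecaster reasoned that turning two pi bonds into two sigma bonds should release energy. It expected the enol ether and the acetal in the product to add stabilisation.

Now to the height of the climb. What follows is electronic energy at ωB97M-V/def2-TZVP on geometries from B3LYP-D3(BJ)/def2-SVP in the gas phase, with each barrier counted from the separated molecules, wherever nothing else is named.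

The calculation gives a barrier of 20.3 kcal/mol above the separated molecules, in electronic energy at ωB97M-V/def2-TZVP//B3LYP-D3(BJ)/def2-SVP in the gas phase. Concerning this electronic climb, the blind forecast of 24.5 kcal/mol for the barrier in electronic energy above the separated molecules at ωB97M-V/def2-TZVP//B3LYP-D3(BJ)/def2-SVP in the gas phase turned out 4.2 kcal/mol too high.

Zero-point energy is the vibrational energy that a molecule keeps even at absolute zero. That correction brings a barrier of 21.6 kcal/mol above the separated molecules, in electronic energy with zero-point energy at ωB97M-V/def2-TZVP//B3LYP-D3(BJ)/def2-SVP in the gas phase.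

Moving to enthalpy, the step shows a barrier of 21.0 kcal/mol above the separated molecules, in enthalpy at ωB97M-V/def2-TZVP//B3LYP-D3(BJ)/def2-SVP in the gas phase.

The move to free energy brings a barrier of 34.3 kcal/mol above the separated molecules, in free energy (harmonic, 1 atm) at ωB97M-V/def2-TZVP//B3LYP-D3(BJ)/def2-SVP in the gas phase. The barrier, counted from the separated molecules, rises by 14.0 kcal/mol when free energy (harmonic, 1 atm) takes the place of electronic energy at B3LYP-D3(BJ)/def2-SVP in the gas phase.

With the low modes treated after Grimme, the step has a barrier of 35.3 kcal/mol above the separated molecules, in free energy (low modes after Grimme, 1 atm) at ωB97M-V/def2-TZVP//B3LYP-D3(BJ)/def2-SVP in the gas phase.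

The standard state comes last. The harmonic treatment gives a barrier of 32.4 kcal/mol above the separated molecules, in free energy (harmonic, 1 M) at ωB97M-V/def2-TZVP//B3LYP-D3(BJ)/def2-SVP in the gas phase. Grimme's treatment of the low modes yields a barrier of 33.4 kcal/mol above the separated molecules, in free energy (low modes after Grimme, 1 M) at ωB97M-V/def2-TZVP//B3LYP-D3(BJ)/def2-SVP in the gas phase.

Now to where the step leads. The path ends with a reaction energy of -21.8 kcal/mol between the minima at the two ends of the path, in electronic energy at ωB97M-V/def2-TZVP//B3LYP-D3(BJ)/def2-SVP in the gas phase. The same two minima have a reaction energy of -17.6 kcal/mol between the minima at the two ends of the path, in electronic energy at B3LYP-D3(BJ)/def2-SVP in the gas phase. The two sides also show a reaction energy of -26.9 kcal/mol between the separate, relaxed molecules of the two sides, in electronic energy at ωB97M-V/def2-TZVP//B3LYP-D3(BJ)/def2-SVP in the gas phase. The blind forecast of -29.0 kcal/mol for the reaction energy in electronic energy between the separate, relaxed molecules of the two sides at ωB97M-V/def2-TZVP//B3LYP-D3(BJ)/def2-SVP in the gas phase turned out 2.1 kcal/mol too low.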